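Bonds to make and break in `C[C:2]1=[CH:10][C@H:3]2[C:4](=O)[O:9][C@@H:7]1[C:11](C1CC1)=[CH:1]2>>C[c:2]1[cH:10][cH:3][cH:1][c:11](C2CC2)[cH:7]1.O=[C:4]=[O:9]`: two break, C3-C4 and C7-O9, and every other change is one of bond order between atoms already joined. As drawn, from left to right, this step is a retro-Diels-Alder loss of carbon dioxide from the bicyclic adduct of a 2-pyrone and an alkyne. The reactant, `C[C:2]1=[CH:10][C@H:3]2[C:4](=O)[O:9][C@@H:7]1[C:11](C1CC1)=[CH:1]2`, has a six-membered carbocycle running C2, C10, C3, C1, C11, C7. C3 and C7 are the bridgeheads, each carrying one hydrogen. Three bridges join them: the C10-C2 double bond, the C1-C11 double bond, and a lactone link, with carbonyl carbon C4 on C3 and ring oxygen O9 on C7. The methyl group is on C2 and the cyclopropyl group on C11; C10 and C1 each carry one hydrogen. Breaking C3-C4 and C7-O9 frees the lactone link as `O=[C:4]=[O:9]`, in which O9-C4 rises to a double bond. What is new in `C[c:2]1[cH:10][cH:3][cH:1][c:11](C2CC2)[cH:7]1` is the benzene ring: C3-C10, C3-C1, C2-C7 and C7-C11 gain double-bond character, while C10-C2 and C1-C11 give up theirs. C3 and C7 now bear just their hydrogen and two ring neighbours, and the methyl and cyclopropyl groups stand meta, with C7 between them. One level throughout, B3LYP-D3(BJ)/def2-SVP, geometries and harmonic frequencies included; 298.15 K, an ideal gas at 1 atm; in this class one molecule passes through the saddle point; each barrier is taken from the reactant at its lowest located minimum. To the electronic barrier are added the changes in zero-point energy and thermal enthalpy and the entropy term, which is minus the temperature times the change in entropy. This step has an electronic barrier of 16.3 kcal/mol; in free energy it stands at 14.1 kcal/mol: a correction of -2.2 kcal/mol. The entropy term alone comes to -0.5 kcal/mol: a single molecule keeps its translation and nearly all its rotation on the way to the saddle point. 356 of this class's steps give a median correction of -1.9 kcal/mol; their middle four fifths span -2.3 kcal/mol to -1.4 kcal/mol; the step told here lies inside that range. With 1.9 kcal/mol taken off, the electronic barrier met the barrier in free energy within 0.5 kcal/mol in at least four of five counted steps; the same serves for a further step of the class. For this step the median correction gives 14.4 kcal/mol, the computed barrier 14.1 kcal/mol: a gap of 0.3 kcal/mol, inside the margin.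

How often such an estimate holds was counted on some computed cases of the class; for further cases it may hold less often.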